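`C[NH:6]/[C:5](N)=[CH:8]\[C:3]#N`

N6-C3, C8-C3 and N6-C5: which of these bonds have to be made and which broken in `C[NH:6]/[C:5](N)=[CH:8]\[C:3]#N>>C[NH:6][C:3]#N.N[C:5]#[CH:8]`? In this step a carbon-nitrogen bond forms, a carbon-carbon bond breaks, a carbon-nitrogen bond breaks and a carbon-carbon double bond becomes a triple bond; the steps of its class, steps that start from one molecule, taken from a public data set and computed anew, all share this pattern of bonds between the same elements. In the steps of one class the same bonds change and the same ones share an atom; the members have at most 10 non-hydrogen atoms.

Now read the reactant with me. You have a single molecule built on the C5-C8 double bond. What sits at C5? An amino group and N6, which bears a methyl group and one hydrogen. What sits at C8? One hydrogen and C3, the carbon of a cyano group. As drawn, N6 and C3 stand on the same side of that double bond. Which bond do you make? N6-C3 forms, joining the nitrogen to the cyano carbon. Which do you give up? C8-C3 breaks, taking the cyano group off C8, and N6-C5 breaks, taking the methylamino nitrogen off C5. At the saddle point the reacting atoms N6, C5, C8 and C3 form a ring of four atoms. And what do you get? Two molecules: in one, N6 bears the cyano group beside its methyl group and hydrogen; in the other, C5 and C8 share a triple bond, with the amino group on C5 and one hydrogen on C8.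

In this class one molecule passes through the saddle point; level, geometries and harmonic frequencies: B3LYP-D3(BJ)/def2-SVP, gas phase; both barriers count from the minimum at the reactant end of the path. Zero-point energy is what a molecule's vibrations keep at absolute zero; a barrier takes in its change from starting point to saddle point. This step's barrier: 98.4 kcal/mol in electronic energy, 95.3 kcal/mol with zero-point energy; the correction is -3.1 kcal/mol. Over 50 counted steps of the class: a median correction of -2.8 kcal/mol, -3.8 kcal/mol to -2.2 kcal/mol for four in five; this step's correction lies inside that range. A margin of 1.0 kcal/mol around the electronic barrier less 2.8 kcal/mol took in at least four in five of these steps: keep it for a further step. Checked on this step itself: 95.6 kcal/mol from the rule, 95.3 kcal/mol from the calculation, a distance of 0.3 kcal/mol, inside the margin.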